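`C/[N+:6]([O-:2])=[CH:8]/c1cccs1.CO[CH:4]=[CH2:7]`

C8-C4 and O2-C7 are the bonds to be made in `C/[N+:6]([O-:2])=[CH:8]/c1cccs1.CO[CH:4]=[CH2:7]>>CO[C@H:4]1[C@H:8](c2cccs2)[N:6](C)[O:2][CH2:7]1`. Nothing is drawn as broken outright: C8-N6 drops to a single bond, and C4-C7 drops to a single bond. C4, C8, N6, O2 and C7 then make up a ring of five atoms in the product, with the methoxy group on C4, the thiophene ring on C8 and the methyl group on N6. The step drawn here, read from left to right, is a 1,3-dipolar cycloaddition of a nitrone to an alkene. The transition state on this path is endo.

A sceptic wants to know what "the barrier" of this saddle point refers to. From which zero is it counted? Which kind of energy is meant? Which method supplies the number, and on which geometries? Each answer has to be fixed before a figure can mean anything. Unless the sentence names something else, read every energy as electronic energy at ωB97M-V/def2-TZVP on geometries from B3LYP-D3(BJ)/def2-SVP in the gas phase and every barrier as measured from the complex of the two partners. On that footing, the calculation finds a 24.3 kcal/mol barrier at ωB97M-V/def2-TZVP//B3LYP-D3(BJ)/def2-SVP in the gas phase, in electronic energy, above the complex of the two partners.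

What happens once the bare electronic energy is dressed with nuclear motion? Zero-point energy is the next term to ask about. With it, the saddle point stands at a 25.0 kcal/mol barrier at ωB97M-V/def2-TZVP//B3LYP-D3(BJ)/def2-SVP in the gas phase, in electronic energy with zero-point energy, above the complex of the two partners, and the barrier, counted from the complex of the two partners, moves by 0.7 kcal/mol when electronic energy with zero-point energy takes the place of electronic energy at B3LYP-D3(BJ)/def2-SVP in the gas phase: the two values count as about the same. The enthalpy is next, and the computed value is a 23.6 kcal/mol barrier at ωB97M-V/def2-TZVP//B3LYP-D3(BJ)/def2-SVP in the gas phase, in enthalpy, above the complex of the two partners. Here too, the barrier, counted from the complex of the two partners, moves by 0.7 kcal/mol when enthalpy takes the place of electronic energy at B3LYP-D3(BJ)/def2-SVP in the gas phase: the two values count as about the same.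

And the free energy? The harmonic treatment yields a 28.5 kcal/mol barrier at ωB97M-V/def2-TZVP//B3LYP-D3(BJ)/def2-SVP in the gas phase, in free energy (harmonic, 1 atm), above the complex of the two partners. Put as a shift, the barrier, counted from the complex of the two partners, rises by 4.2 kcal/mol when free energy (harmonic, 1 atm) takes the place of electronic energy at B3LYP-D3(BJ)/def2-SVP in the gas phase. How much hangs on the treatment of the low modes? That route arrives at a 27.0 kcal/mol barrier at ωB97M-V/def2-TZVP//B3LYP-D3(BJ)/def2-SVP in the gas phase, in free energy (low modes after Grimme, 1 atm), above the complex of the two partners, and the barrier, counted from the complex of the two partners, rises by 2.7 kcal/mol when free energy (low modes after Grimme, 1 atm) takes the place of electronic energy at B3LYP-D3(BJ)/def2-SVP in the gas phase.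

One choice is still open. The standard state of a free energy for dissolved species is the reference concentration, a molar one by convention, to which every species is referred. On that footing the harmonic route leads to a 28.5 kcal/mol barrier at ωB97M-V/def2-TZVP//B3LYP-D3(BJ)/def2-SVP in the gas phase, in free energy (harmonic, 1 M), above the complex of the two partners. The route through the low modes leads to a 27.0 kcal/mol barrier at ωB97M-V/def2-TZVP//B3LYP-D3(BJ)/def2-SVP in the gas phase, in free energy (low modes after Grimme, 1 M), above the complex of the two partners.

Does the method matter as well, with the geometries left alone? Level after level on the same structures (the saddle point and the minima on both sides, from B3LYP-D3(BJ)/def2-SVP), the barrier in electronic energy above the complex of the two partners in the gas phase reads 22.0 kcal/mol at B3LYP-D3(BJ)/def2-SVP, 25.4 kcal/mol at B3LYP-D3(BJ)/def2-TZVP, 25.4 kcal/mol at M06-2X/def2-TZVP, 19.9 kcal/mol at PBE0-D3(BJ)/def2-SVP and 24.3 kcal/mol at ωB97M-V/def2-TZVP. Each of the others can also be held against the level of the geometry. Set against B3LYP-D3(BJ)/def2-SVP, B3LYP-D3(BJ)/def2-TZVP//B3LYP-D3(BJ)/def2-SVP raises the barrier, counted from the complex of the two partners, by 3.4 kcal/mol; both barriers are in electronic energy in the gas phase. Next, set against B3LYP-D3(BJ)/def2-SVP, M06-2X/def2-TZVP//B3LYP-D3(BJ)/def2-SVP raises the barrier, counted from the complex of the two partners, by 3.4 kcal/mol; both barriers are in electronic energy in the gas phase. Finally, set against B3LYP-D3(BJ)/def2-SVP, PBE0-D3(BJ)/def2-SVP//B3LYP-D3(BJ)/def2-SVP lowers the barrier, counted from the complex of the two partners, by 2.1 kcal/mol; both barriers are in electronic energy in the gas phase.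

Where does the step lead?

The step has a reaction energy of -11.1 kcal/mol at B3LYP-D3(BJ)/def2-SVP in the gas phase, in electronic energy, between the minima at the two ends of the path.

It also has a reaction energy of -19.9 kcal/mol at ωB97M-V/def2-TZVP//B3LYP-D3(BJ)/def2-SVP in the gas phase, in electronic energy, between the minima at the two ends of the path.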